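In `Fc1ccccc1[C:1]#[N+:6][S-:5].CS[C:4]#[C:8]C>>CS[c:4]1[c:1](-c2ccccc2F)[n:6][s:5][c:8]1C` the bonds to be made are C1-C4 and S5-C8, and the bonds that lose order are C1-N6 and C4-C8.

As drawn, from left to right, this step is a 1,3-dipolar cycloaddition of a nitrile sulfide to an alkyne.

What does the nitrile sulfide bring? Its three reacting atoms stand in a chain: C1 is joined to N6 by a triple bond, and N6 is joined to S5 by a single bond. N6 carries the formal positive charge and S5 the formal negative charge. C1 bears a phenyl ring with one fluorine, on the ring carbon next to the one attached to C1.

What does the alkyne bring? It has a triple bond between C4 and C8. C4 bears a methylthio group, attached through its sulfur atom, and C8 bears a methyl group. Neither alkyne carbon bears a hydrogen.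

Which end of the chain meets which end of the alkyne? C1, the carbon end, is joined to C4, the carbon with the methylthio group. S5, the sulfur end, is joined to C8, the carbon with the methyl group.

Is anything lost? Every atom of both reactants stands in the product. C1-N6 and C4-C8 are triple bonds as drawn in the reactants, and both are bonds of the new ring in the product.

What is new in the product? It has a five-membered ring of C1, C4, C8, S5 and N6, an isothiazole, in which the sulfur-nitrogen bond of the nitrile sulfide is one side. The formal charges are gone. C1 now bears the fluorophenyl ring and C4, C8 and their groups complete the ring.

Counted from the separated molecules; in this class two molecules meet at the saddle point; all at B3LYP-D3(BJ)/def2-SVP in the gas phase, the geometries and harmonic frequencies too. Zero-point energy is what a molecule's vibrations keep at absolute zero; a barrier takes in its change from starting point to saddle point. 7.5 kcal/mol in electronic energy, 8.1 kcal/mol with zero-point energy: a correction of +0.6 kcal/mol. In the 337 reactions counted for this class the median correction is +0.5 kcal/mol, four in five from +0.3 kcal/mol to +0.8 kcal/mol. For a further reaction of the class: its electronic barrier plus 0.5 kcal/mol, margin 0.3 kcal/mol: enough in at least four of five counted reactions. This reaction's own sum, 8.0 kcal/mol, misses the computed 8.1 kcal/mol by 0.1 kcal/mol: inside the margin.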